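For the step `CC(C)(C)O[C:4](=[CH2:5])[CH2:3][O:8][C:9]#[N:1]>>CC(C)(C)O[C:4]([CH2:5][N:1]=[C:9]=[O:8])=[CH2:3]`, how high is the barrier, how long are the two reacting bonds at the transition state, and where on the path does that transition state stand?

At first sight the forecaster thought that the carbon-oxygen bond of the cyanate would be weak and that the isocyanate would be strongly stabilised. The step drawn here, read from left to right, is a [3,3]-sigmatropic rearrangement of an allylic cyanate or thiocyanate to an isocyanate or isothiocyanate.

The drawing gives the atoms. O8 joins C3 to the cyano carbon C9, which carries N1 in a triple bond. C3 is bonded to C4, and C4 bears the tert-butoxy group and the double bond to the methylene end C5. Six atoms make up this chain from N1 to C5. N1-C5 forms and O8-C3 breaks, C4-C5 drops to a single bond, and C3-C4 rises to a double bond. On the right-hand side N1 stands between C5 and C9, and the cyano group has become an isocyanate with C9 double-bonded to both N1 and O8.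

The forecaster reasoned that the tert-butoxy group on C4 would donate electron density into the alkene. It thought that this donation should make C5 more nucleophilic toward the electrophilic nitrile carbon, but it mistook the partner, since in this step C5 bonds to the nitrogen N1. The forecaster mistakenly expected the same group to stabilise positive charge building at C4 while O8-C3 lengthened, though an allyl cation carries its charge on the end carbons and C4 is the middle carbon. The forecaster concluded that the barrier should be low for a pericyclic process and lower than for a plain allyl cyanate. The forecaster assumed that bond breaking would run ahead of bond making in a shift of this type. It expected N1-C5 to be still long and O8-C3 to be stretched at the transition state. The forecaster pictured a transition state that would be loose and somewhat dissociative, close to an ion pair. The forecaster judged the step to be quite exothermic and concluded that the transition state should be early.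

Energies come next. Here the level is ωB97M-V/def2-TZVP//B3LYP-D3(BJ)/def2-SVP in the gas phase, energies are told in electronic energy and a barrier is measured from the minimum at the reactant end of the path, save where something else is named. The balance of the whole step comes out as a reaction energy of -25.7 kcal/mol in electronic energy between the minima at the two ends of the path at ωB97M-V/def2-TZVP//B3LYP-D3(BJ)/def2-SVP in the gas phase. Next comes the height of the saddle point. Level after level on the same structures (the saddle point and the minima on both sides, from B3LYP-D3(BJ)/def2-SVP), the barrier in electronic energy above the minimum at the reactant end of the path in the gas phase reads 19.3 kcal/mol at B3LYP-D3(BJ)/def2-SVP, 23.0 kcal/mol at ωB97X-D/6-311+G(d,p), 26.4 kcal/mol at ωB97X-D/def2-SVP, 23.6 kcal/mol at ωB97X-D/def2-TZVP and 24.0 kcal/mol at ωB97M-V/def2-TZVP. The blind forecast of 22.0 kcal/mol for the barrier in electronic energy above the minimum at the reactant end of the path at ωB97M-V/def2-TZVP//B3LYP-D3(BJ)/def2-SVP in the gas phase proved 2.0 kcal/mol too low, which counts as a hit.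

As for the course of the reaction, the path runs in one stage. The geometry of the saddle point is the next question. The bond that forms enters with N1-C5 measuring 1.44 Å at the product end of the path and N1-C5 measuring 2.41 Å at the transition state. The forecast of 2.25 Å for N1-C5 proved 0.16 Å too short. On the oxygen side, the path opens with O8-C3 measuring 1.46 Å at the reactant end of the path and arrives at O8-C3 measuring 2.08 Å at the transition state. The forecast of 1.95 Å for O8-C3 proved 0.13 Å too short, which counts as a hit.

For the electronic picture at the saddle point, charges are IAO charges and bond orders are Wiberg bond orders in the IAO basis, at B3LYP-D3(BJ)/def2-SVP. The two reacting bonds show a bond order of 0.19 for N1-C5 at the transition state and a bond order of 0.32 for O8-C3. At the cyano end of the chain, the same structure has a bond order of 2.36 for N1-C9 and a bond order of 1.54 for C9-O8. At the allyl end of the chain it has a bond order of 1.34 for C3-C4 and a bond order of 1.47 for C4-C5.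

The charges are taken atom by atom. The nitrogen starts as N1 with a charge of -0.33 e at the reactant end of the path and stands as N1 with a charge of -0.41 e at the transition state. The oxygen starts as O8 with a charge of -0.28 e at the reactant end of the path and stands as O8 with a charge of -0.38 e at the transition state. The carbon of the forming bond starts as C5 with a charge of -0.38 e at the reactant end of the path and stands as C5 with a charge of -0.22 e at the transition state. The carbon of the breaking bond starts as C3 with a charge of -0.04 e at the reactant end of the path and stands as C3 with a charge of -0.13 e at the transition state.

How far has each bond travelled at that point? N1-C5 has made 19% of its change in bond order, and O8-C3 has made 63% of its change in bond order. On average the two forming and breaking bonds stand at 41% of their change in bond order, alongside a synchronicity of 0.47 at the transition state. Now the position of the saddle point on the path. The blind forecast that the transition state would be early does not hold: the transition state is central.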